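Let us begin at the board with what sits on the reacting atoms in `CC/[CH:6]=[N+:4](/C)[O-:5].CC(C)[C:7]#[CH:1]>>CC[C@H:6]1[N:4](C)[O:5][CH:1]=[C:7]1C(C)C`. C6 carries an ethyl group and a hydrogen, and N4 beside it carries a methyl group and a positive formal charge. O5 stands on N4 with a negative formal charge. On the other partner, C7 carries an isopropyl group and C1 only a hydrogen. We draw two new bonds: C6-C7 forms and O5-C1 forms. C6-N4 drops to a single bond, C1-C7 drops from a triple to a double bond, and the product is a ring of five atoms: C6, N4, O5, C1 and C7.

The step drawn here, read from left to right, is a 1,3-dipolar cycloaddition of a nitrone to an alkyne.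

How hard should this be? The forecaster reasoned that the alkyne carries only an alkyl group and that the nitrone is an ordinary, unactivated one. It expected the linear alkyne to have to bend. The forecaster judged that the two forming bonds would repay the distortion of both partners only in part. For the whole step, the forecaster reasoned that two pi bonds are traded for two sigma bonds. It expected a penalty from the weak nitrogen-oxygen single bond that remains and from the lost conjugation of the nitrone, but it still judged the net energy to be strongly negative.

Let us fix our terms: energies are given in electronic energy at ωB97M-V/def2-TZVP//B3LYP-D3(BJ)/def2-SVP in the gas phase and a barrier is counted from the separated molecules, unless something else is named. For this saddle point the calculation finds a barrier of 15.7 kcal/mol in electronic energy above the separated molecules at ωB97M-V/def2-TZVP//B3LYP-D3(BJ)/def2-SVP in the gas phase. On that climb: the blind forecast of 17.0 kcal/mol for the barrier in electronic energy above the separated molecules at ωB97M-V/def2-TZVP//B3LYP-D3(BJ)/def2-SVP in the gas phase proved 1.3 kcal/mol too high, which counts as a hit.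

Now we walk along the kinds of energy. Our first stop is a barrier of 16.7 kcal/mol in electronic energy with zero-point energy above the separated molecules at ωB97M-V/def2-TZVP//B3LYP-D3(BJ)/def2-SVP in the gas phase. Next on the board comes a barrier of 16.3 kcal/mol in enthalpy above the separated molecules at ωB97M-V/def2-TZVP//B3LYP-D3(BJ)/def2-SVP in the gas phase.

The free energy of activation is the difference in free energy between the saddle point and the separated molecules in their standard state. Here we write down a barrier of 29.3 kcal/mol in free energy (harmonic, 1 atm) above the separated molecules at ωB97M-V/def2-TZVP//B3LYP-D3(BJ)/def2-SVP in the gas phase. Treating the low modes after Grimme gives a barrier of 30.1 kcal/mol in free energy (low modes after Grimme, 1 atm) above the separated molecules at ωB97M-V/def2-TZVP//B3LYP-D3(BJ)/def2-SVP in the gas phase. With the other standard state we read off a barrier of 27.4 kcal/mol in free energy (harmonic, 1 M) above the separated molecules at ωB97M-V/def2-TZVP//B3LYP-D3(BJ)/def2-SVP in the gas phase. Its partner on the board is a barrier of 28.2 kcal/mol in free energy (low modes after Grimme, 1 M) above the separated molecules at ωB97M-V/def2-TZVP//B3LYP-D3(BJ)/def2-SVP in the gas phase.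

Now we keep the geometries and change the method. Level after level on the same structures (the saddle point and the minima on both sides, from B3LYP-D3(BJ)/def2-SVP), the barrier in electronic energy above the separated molecules in the gas phase reads 10.9 kcal/mol at B3LYP-D3(BJ)/def2-SVP, 9.8 kcal/mol at B3LYP-D3(BJ)/6-31G(d), 13.3 kcal/mol at ωB97X-D/def2-SVP, 17.8 kcal/mol at ωB97X-D/def2-TZVP and 15.7 kcal/mol at ωB97M-V/def2-TZVP.

Two of these go on the board as shifts. Set against B3LYP-D3(BJ)/def2-SVP, ωB97X-D/def2-SVP//B3LYP-D3(BJ)/def2-SVP raises the barrier, counted from the separated molecules, by 2.4 kcal/mol; both barriers are in electronic energy in the gas phase. Beside it we write the second: set against B3LYP-D3(BJ)/def2-SVP, ωB97X-D/def2-TZVP//B3LYP-D3(BJ)/def2-SVP raises the barrier, counted from the separated molecules, by 6.9 kcal/mol; both barriers are in electronic energy in the gas phase.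

Where does the step lead? The path ends at a reaction energy that comes to -42.5 kcal/mol in electronic energy between the minima at the two ends of the path at ωB97M-V/def2-TZVP//B3LYP-D3(BJ)/def2-SVP in the gas phase. The geometry's own method gives a reaction energy that comes to -40.5 kcal/mol in electronic energy between the minima at the two ends of the path at B3LYP-D3(BJ)/def2-SVP in the gas phase. We also note a reaction energy that comes to -47.8 kcal/mol in electronic energy between the separate, relaxed molecules of the two sides at ωB97M-V/def2-TZVP//B3LYP-D3(BJ)/def2-SVP in the gas phase. The blind forecast of -40.0 kcal/mol for the reaction energy in electronic energy between the separate, relaxed molecules of the two sides at ωB97M-V/def2-TZVP//B3LYP-D3(BJ)/def2-SVP in the gas phase proved 7.8 kcal/mol too high.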